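As drawn, the reacting atoms of one molecule carry a ketene and a phenyl ester group, and those of the other carry an aldehyde group next to a vinyl group: `c1ccc(O[C:10]([CH:6]=[C:2]=[O:4])=[O:9])cc1.C=C[CH:3]=[O:1]>>C=C[C@@H:3]1[O:9][C:10](Oc2ccccc2)=[CH:6][C:2](=[O:4])[O:1]1`. The step drawn here, read from left to right, is a [4+2] cycloaddition of an alpha-oxoketene with a carbonyl compound to a 1,3-dioxin-4-one.

In the ketene molecule, C2 is the central ketene carbon, doubly bonded to both O4 and C6. C6 bears one hydrogen and links C2 to C10. C10 is the ester carbon: it carries the carbonyl oxygen O9 and a phenoxy group. The four atoms O9, C10, C6 and C2 make up the reacting chain of this molecule, while O4 and the phenoxy group stand outside that chain. In propenal, the aldehyde carbon C3 bears one hydrogen and the vinyl group and is doubly bonded to O1. The vinyl group is drawn unchanged on both sides of the arrow.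

O9-C3 forms, from the ester carbonyl oxygen to the aldehyde carbon, and C2-O1 forms, from the ketene carbon to the aldehyde oxygen. O9-C10 drops to a single bond, C6-C2 drops to a single bond, and C3-O1 drops to a single bond, while C10-C6 rises to a double bond. The product holds a new six-membered ring of O1, C2, C6, C10, O9 and C3. In this ring C3 bears two ring oxygens, its hydrogen and the vinyl group, C10 bears the phenoxy group, C6 bears its hydrogen, and C2 bears O4 as a carbonyl oxygen.

Barriers from the complex of the two partners, in electronic energy, in the gas phase, on geometries optimised at B3LYP-D3(BJ)/def2-SVP. From the separated molecules this step's barrier at B3LYP-D3(BJ)/def2-SVP reads 0.8 kcal/mol; they first bind to a complex 7.4 kcal/mol below them, and from that complex the barriers here are counted. The depth of the complex is no sharp number here: in a double-zeta basis close partners borrow each other's basis functions, and that lowers both the complex and the transition state by a few kcal/mol against the separated molecules. The barrier of this step: 8.2 kcal/mol at B3LYP-D3(BJ)/def2-SVP; 9.9 kcal/mol at B3LYP-D3(BJ)/def2-TZVP; the move, +1.7 kcal/mol. Over 248 steps of the class, computed alike, that change has a median of +1.7 kcal/mol; its middle eight tenths run from +0.8 kcal/mol to +2.4 kcal/mol: this step lies inside that span. In eight of ten or more of these steps the class's median, added to the barrier at B3LYP-D3(BJ)/def2-SVP, gave the barrier at B3LYP-D3(BJ)/def2-TZVP to within 0.9 kcal/mol: on a next step of the class computed alike allow for that much. For this step the sum is 9.9 kcal/mol and the barrier at B3LYP-D3(BJ)/def2-TZVP 9.9 kcal/mol: 0.0 kcal/mol apart, within the allowance; taken as it is, the barrier at B3LYP-D3(BJ)/def2-SVP misses that at B3LYP-D3(BJ)/def2-TZVP by 1.7 kcal/mol; this step is one of the 248 steps counted.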